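`CC/[CH:9]=[N+:6](/C)[O-:3].C[C:7]([N+](=O)[O-])=[CH2:4]>>CC[C@H:9]1[N:6](C)[O:3][CH2:4][C@:7]1(C)[N+](=O)[O-]`

`C/[CH:9]=[N+:6](/C)[O-:3].C[C:7]([N+](=O)[O-])=[CH2:4]>>C[C@@H:9]1[N:6](C)[O:3][CH2:4][C@@:7]1(C)[N+](=O)[O-]`

Taken from left to right as drawn, each of the two reactions is a 1,3-dipolar cycloaddition of a nitrone to an alkene.

Common to both members is the alkene on the left-hand side: its C7 carries a methyl group and a nitro group and is double-bonded to the methylene carbon C4. Beside it stands a nitrone in which C9 is double-bonded to N6, N6 carries a methyl group and a formal positive charge, and O3, joined to N6, carries a formal negative charge. The right-hand side of each member is one molecule with a saturated ring of five atoms, running C9, N6, O3, C4, C7. Two bonds are new there: C9-C7 forms between the nitrone carbon and the substituted alkene carbon, and O3-C4 forms between the nitrone oxygen and the methylene end. C9-N6 drops to a single bond, and C7-C4 drops to a single bond; the formal charges on N6 and O3 are gone. The changed group stands on C9: the ethyl member has an ethyl group there, the methyl member a methyl group. On the left-hand side, C9 is the double-bonded carbon of the nitrone; on the right-hand side, it is a ring carbon bonded to C7 and N6. On both sides the group is thus attached directly to an atom whose bonds change.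

The level B3LYP-D3(BJ)/def2-SVP and the gas phase are common to the four reaction energies; right-hand side less left-hand side, taken between the separate, relaxed molecules of the two sides: that is either member's reaction energy; lower means more negative or less positive, and a lower member is named only where the two differ by more than 1.0 kcal/mol; reactants and products keep the structures optimised at B3LYP-D3(BJ)/def2-SVP, where their harmonic frequencies are computed as well; zero-point correction means adding, for each molecule, the energy that its harmonic vibrations keep at absolute zero.

For the reaction energy in electronic energy the calculation returns -27.1 kcal/mol for the ethyl member and -26.4 kcal/mol for the methyl member; with a difference of 0.7 kcal/mol no lower member is named.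

In the zero-point-corrected energy the ethyl member shows a reaction energy of -23.0 kcal/mol, the methyl member one of -21.9 kcal/mol; the ethyl member's reaction energy is the lower of the two, by 1.1 kcal/mol.

The methyl member's reaction energy less the ethyl member's equals the energy of an exchange on paper, in which the methyl member's reaction runs forwards and the ethyl member's backwards.

The step from electronic energy to the zero-point-corrected energy changes the reaction energy of the ethyl member by +4.1 kcal/mol and that of the methyl member by +4.5 kcal/mol; with its sign, the difference is +0.7 kcal/mol before and +1.1 kcal/mol after the change, 0.4 kcal/mol apart.

The count for this class covers 286 pairs built from 353 reactions: a pair's difference changes by a median of 0.2 kcal/mol, against 4.3 kcal/mol for a reaction energy alone, both as sizes; in eight pairs out of ten the change is 0.5 kcal/mol or less; for the 195 pairs that can be ranked in electronic energy, the ranking in the zero-point-corrected energy is the same in 190, reversed in none and too close to call in 5; the pairs counted for the class include this pair.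

For a pair of the class that was not counted, the difference in electronic energy serves as the estimate in the zero-point-corrected energy, to within 0.5 kcal/mol eight times out of ten; the lower member stays the lower in 190 of 195 pairs that can be ranked; for a single reaction energy the median shift is 4.3 kcal/mol: at least twice a difference's 0.2 kcal/mol; the accuracy of the harmonic treatment is not what these counts test.

This pair: a change of 0.4 kcal/mol in the difference, within the 0.5 kcal/mol that covers eight pairs in ten; no ranking can be given in electronic energy; in the zero-point-corrected energy the ethyl member is the lower.

How often such an estimate holds was counted on some computed cases of the class; for further cases it may hold less often.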